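`C=CC[N:4]=[N+:2]=[N-:5].COCC[C:3]#[CH:9]>>C=CC[n:4]1[n:2][n:5][c:3](CCOC)[cH:9]1`

`C=CC[N:4]=[N+:2]=[N-:5].COC(=O)OC[C:3]#[CH:9]>>C=CC[n:4]1[n:2][n:5][c:3](COC(=O)OC)[cH:9]1`

As drawn, from left to right, either reaction is a 1,3-dipolar cycloaddition of an azide to an alkyne.

Both reactions start from the same azide, allyl azide, and from a terminal alkyne. In the azide, N4 is bonded to the allyl carbon, N2 is the central nitrogen and N5 is the terminal one. In each alkyne, C9 carries the hydrogen and C3 carries the side chain. The methoxymethyl member uses an alkyne with a methyl ether in its side chain, and the methoxycarbonyloxy member uses methyl propargyl carbonate. In both reactions two bonds form, N4-C9 and N5-C3, and no bond breaks as drawn. The carbon-carbon double bond of the allyl group is drawn alike on both sides. Each side chain begins with a methylene carbon on C3, and this methylene carries the one group that is changed: a methoxymethyl group in the methoxymethyl member, a methoxycarbonyloxy group in the methoxycarbonyloxy member. The changed group therefore sits on the atom next to C3, an atom that gains a bond to N5. Each product contains a five-membered triazole ring of three nitrogen and two carbon atoms. The ring runs N4, N2, N5, C3, C9, with the allyl group on N4, the side chain on C3 and the hydrogen on C9.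

The numbers compared are electronic energies in the gas phase; the zero of both barriers is the separated molecules; a gap is called only where it is larger than 1.0 kcal/mol; one set of geometries, from B3LYP-D3(BJ)/def2-SVP, serves both levels.

The methoxymethyl member's barrier stands at 21.5 kcal/mol and the methoxycarbonyloxy member's at 17.9 kcal/mol at B3LYP/def2-SVP; between the two lies a gap of 3.6 kcal/mol, the methoxycarbonyloxy member being the lower.

The barriers at B3LYP-D3(BJ)/def2-SVP are 14.5 kcal/mol for the methoxymethyl member and 11.1 kcal/mol for the methoxycarbonyloxy member; the methoxycarbonyloxy member's is the lower by 3.4 kcal/mol.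

The change from B3LYP/def2-SVP to B3LYP-D3(BJ)/def2-SVP moves the methoxymethyl member's barrier by -7.0 kcal/mol and the methoxycarbonyloxy member's by -6.8 kcal/mol; the methoxycarbonyloxy member's barrier less the methoxymethyl member's makes a gap of -3.6 kcal/mol before the change and of -3.4 kcal/mol after, a move of 0.2 kcal/mol.

Among 420 counted pairs that 327 reactions of the class form, a single barrier moves by a median of 6.4 kcal/mol, the gap of a pair by a median of 0.6 kcal/mol, signs left aside; eight of ten gaps stay within 1.4 kcal/mol; among the 213 pairs with a called gap at B3LYP/def2-SVP the order is the same at B3LYP-D3(BJ)/def2-SVP for 163, the other way round for 7 and too close to call for 43; the count takes in this pair too.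

When a further pair of the class is taken up, the gap at B3LYP/def2-SVP stands for the gap at B3LYP-D3(BJ)/def2-SVP, give or take 1.4 kcal/mol in eight cases of ten; the barriers themselves move at least twice as far: 6.4 kcal/mol in the median against 0.6 kcal/mol; how true either level is lies outside these numbers.

With 0.2 kcal/mol, the move of this pair's gap lies within the allowance of 1.4 kcal/mol; the order of the two holds, with the methoxycarbonyloxy member the lower at B3LYP/def2-SVP as at B3LYP-D3(BJ)/def2-SVP.

How often such an estimate holds was counted on some computed cases of the class; for further cases it may hold less often.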